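Take the reaction `O=S(=O)(c1ccccc1)[CH:5]=[N+:4]=[N-:3].CO[C:9]#[CH:7]>>CO[C:9]1=[CH:7][C@H:5](S(=O)(=O)c2ccccc2)[N:4]=[N:3]1` and begin with the bonds that have to be made: C5-C7 and N3-C9. No bond is drawn as breaking outright. C5-N4 drops to a single bond, and C7-C9 goes from the triple bond of the alkyne to the double bond of the ring.

The step drawn here, read from left to right, is a 1,3-dipolar cycloaddition of a diazo compound to an alkyne.

Now read the two partners atom by atom, as you would at the board. In the diazo compound, C5 carries a hydrogen and the sulfonyl group with its phenyl ring. N4 is the central nitrogen, with the formal plus charge, and N3 is the terminal nitrogen, with the formal minus charge. In the alkyne, C7 carries a hydrogen and C9 carries the methoxy group. Now count the ring of the product, `CO[C:9]1=[CH:7][C@H:5](S(=O)(=O)c2ccccc2)[N:4]=[N:3]1`, for yourself. The diazo compound brings three ring atoms, C5, N4 and N3, and the alkyne brings two, C7 and C9, which makes five. So C5 ends up bonded to C7, and N3 ends up bonded to C9. The sulfonyl group stays on C5, and the methoxy group stays on C9.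

You need two conventions before you walk the path from the reactant end. For the energies, unless something else is named, an energy here is an electronic energy at B3LYP-D3(BJ)/def2-SVP in the gas phase, and a barrier is counted from the complex of the two partners. For the bonds, by bond order is meant the Wiberg bond order in the IAO basis, by charge the IAO charge.

Where do you find C5 and C7, and N3 and C9, near the start of the stretch? 2% into the stretch of the path in which the bonds change, the electronic energy at B3LYP-D3(BJ)/def2-SVP in the gas phase stands at 14.4 kcal/mol above the complex of the two partners; C5-C7 is 2.52 Å long (bond order 0.07), N3-C9 is 2.72 Å long (0.05).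

Where does the transition state lie? The transition state lies at 25% of the stretch of the path in which the bonds change. Judged by how far the bond changes have come, the transition state is early.

And how high is that transition state? The computed climb is a barrier of 20.1 kcal/mol in electronic energy above the complex of the two partners at B3LYP-D3(BJ)/def2-SVP in the gas phase. The calculation also gives a barrier of 24.9 kcal/mol in electronic energy above the complex of the two partners at ωB97M-V/def2-TZVP//B3LYP-D3(BJ)/def2-SVP in the gas phase. Along the path the bonds change in one stage.

Where do C5-C7 and N3-C9 stand at the far reach of the stretch? 97% into the stretch of the path in which the bonds change, the electronic energy at B3LYP-D3(BJ)/def2-SVP in the gas phase stands at 49.1 kcal/mol below the complex of the two partners; C5-C7 is 1.50 Å long (bond order 1.05), N3-C9 is 1.59 Å long (0.95). At 97% of that stretch the path is not yet at its end: the energy there lies 9.9 kcal/mol above the minimum at the product end of the path. The calculation finds a reaction energy of -59.0 kcal/mol in electronic energy between the minima at the two ends of the path at B3LYP-D3(BJ)/def2-SVP in the gas phase.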